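Which bonds are made and which are lost when these two molecules react: `COc1ccc([C:6]#[N+:9][CH2-:5])cc1.CO[CH:8]=[CH2:7]>>COc1ccc([C:6]2=[N:9][CH2:5][CH2:7][C@@H:8]2OC)cc1`?

As drawn, from left to right, this step is a 1,3-dipolar cycloaddition of a nitrile ylide to an alkene.

Let us take the bonds one at a time. Two bonds have to be made: C6-C8 and C5-C7. No bond breaks outright in this step. C8-C7 drops to a single bond.

Now look at the molecules that carry those atoms, and read each one along its labels. One molecule is the nitrile ylide `COc1ccc([C:6]#[N+:9][CH2-:5])cc1`. C6 bears a benzene ring, and that ring has a methoxy group at the position opposite C6. A triple bond joins C6 to N9, and N9 carries a formal positive charge. N9 is also bonded to C5, a methylene end with a formal negative charge. This gives a chain of three atoms, with C6 at one end, C5 at the other and N9 between them.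

The other molecule is methyl vinyl ether, `CO[CH:8]=[CH2:7]`. A double bond joins its two reacting carbons. C7 is the terminal methylene carbon, and C8 carries one hydrogen and the methoxy group. The labels pair the ends of the two molecules: C6 goes with C8, the carbon with the methoxy group, and C5 goes with C7, the methylene carbon.

What is new shows in the product, `COc1ccc([C:6]2=[N:9][CH2:5][CH2:7][C@@H:8]2OC)cc1`: a five-membered ring of C6, N9, C5, C7 and C8. A double bond now joins C6 and N9, and the formal charges are gone. C6 keeps its benzene ring, C5 and C7 are neighbouring methylene groups, and C8, with its hydrogen and methoxy group, is a stereocentre drawn in one configuration.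

In this class two molecules meet at the saddle point; level, geometries and harmonic frequencies: B3LYP-D3(BJ)/def2-SVP, gas phase; both barriers count from the separated molecules. Added here is the change in zero-point energy, the energy that a molecule's vibrations keep even at absolute zero. In electronic energy 6.1 kcal/mol, with zero-point energy 6.9 kcal/mol: this reaction's correction comes to +0.8 kcal/mol. In the 104 reactions counted for this class the median correction is +1.4 kcal/mol, four in five from +1.0 kcal/mol to +1.6 kcal/mol. Adding 1.4 kcal/mol to the electronic barrier of each of these reactions gave the one with zero-point energy to within 0.4 kcal/mol in at least four cases in five: the margin to keep. 6.1 kcal/mol plus 1.4 kcal/mol makes 7.5 kcal/mol; computed: 6.9 kcal/mol; the gap, 0.6 kcal/mol, lies outside the margin.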